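`CC(C)(C)[C:8]1=[CH:2][CH2:9]O[CH2:6]1>>CC(C)(C)[c:8]1[cH:2][cH:9]o[cH:6]1.[H][H]`

`Cl[C:8]1=[CH:2][CH2:9]O[CH2:6]1>>Cl[c:8]1[cH:2][cH:9]o[cH:6]1.[H][H]`

The two reactions shown share their class: either one, taken from left to right as drawn, is a loss of dihydrogen from a five-membered ring (a 1,4-elimination across the ring).

One group separates the two structures: the tert-butyl member has a tert-butyl group on C8 where the chloro member has a chlorine atom. On the left-hand side of each reaction stands a five-membered ring holding one oxygen atom. In it, C8 is double-bonded to C2, and C9 and C6, both bonded to the oxygen, each bear two hydrogens. On the right-hand side stand a furan bearing the same group and dihydrogen. The right-hand side has the H9-H6 bond, which the left-hand side has not; the H9-C9 and C6-H6 bonds are gone. In the ring, C9-C2 and C8-C6 rise to double bonds and C2-C8 drops to a single bond. The changed group sits on C8 on both sides, and C8 is an end of two of these ring bonds. C8 is next to C6, which carries H6 on the left-hand side, and two bonds from C9, which carries H9.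

Lower means more negative or less positive, and a lower member is named only where the two differ by more than 1.0 kcal/mol; the four numbers rest on the structures optimised at B3LYP-D3(BJ)/def2-SVP; neither the kind of energy nor the medium changes: each number is an electronic reaction energy in the gas phase; either member's reaction energy is a difference between the separate, relaxed molecules of the two sides: right-hand side less left-hand side.

The tert-butyl member's reaction energy at B3LYP-D3(BJ)/def2-SVP amounts to 13.1 kcal/mol, the chloro member's to 15.1 kcal/mol: a difference of 2.0 kcal/mol, and the tert-butyl member lies lower.

The reaction energies at ωB97M-V/def2-TZVP are 14.4 kcal/mol (the tert-butyl member) and 16.5 kcal/mol (the chloro member); the tert-butyl member's reaction energy is the lower of the two, by 2.1 kcal/mol.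

The chloro member's reaction energy less the tert-butyl member's equals the energy of an exchange on paper, in which the chloro member's reaction runs forwards and the tert-butyl member's backwards.

The step from B3LYP-D3(BJ)/def2-SVP to ωB97M-V/def2-TZVP changes the reaction energy of the tert-butyl member by +1.3 kcal/mol and that of the chloro member by +1.4 kcal/mol; with its sign, the difference is +2.0 kcal/mol before and +2.1 kcal/mol after the change, 0.1 kcal/mol apart.

The count for this class covers 213 pairs built from 178 reactions: a pair's difference changes by a median of 0.1 kcal/mol, against 1.5 kcal/mol for a reaction energy alone, both as sizes; in eight pairs out of ten the change is 0.3 kcal/mol or less; a lower member is named at B3LYP-D3(BJ)/def2-SVP in 88 pairs; at ωB97M-V/def2-TZVP that member stays lower in 83, gives way in none, and the call is too close in 5; this pair is part of that count.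

For a pair of the class that was not counted, no correction is applied: the difference at B3LYP-D3(BJ)/def2-SVP is taken over at ωB97M-V/def2-TZVP, and eight times out of ten that misses by 0.3 kcal/mol or less; the lower member stays the lower in 83 of 88 pairs that can be ranked; for a single reaction energy the median shift is 1.5 kcal/mol, two times the difference's 0.1 kcal/mol or more; the 0.3 kcal/mol reflects how the differences scatter, not how accurate either level is.

The rule, applied to this pair, misses by 0.1 kcal/mol, within the 0.3 kcal/mol allowed; and the tert-butyl member keeps the lower reaction energy from B3LYP-D3(BJ)/def2-SVP to ωB97M-V/def2-TZVP.

How often such an estimate holds was counted on some computed cases of the class; for further cases it may hold less often.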